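Step under study: `CS(=O)(=O)[C:8]([CH:1]=[CH2:4])=[CH2:3].FC(F)C[CH:2]=[O:7]>>CS(=O)(=O)[C:8]1=[CH:1][CH2:4][O:7][C@H:2](CC(F)F)[CH2:3]1`.

The forecaster reasoned that the aldehyde carbonyl should be a poor partner for a simple diene because its double bond was strong and its frontier orbitals matched such a diene poorly.

The step drawn here, read from left to right, is a hetero-Diels-Alder reaction of a diene with a heterodienophile. Partner A is `[CH2:4]=[CH:1][C:8](=[CH2:3])S(C)(=O)=O`, which bears C1, C3, C4 and C8, and partner B is `[O:7]=[CH:2]CC(F)F`, which bears C2 and O7.

Reading the drawing: in partner A a methylsulfonyl group stands on C8, which carries the methylene end C3 and is joined to C1, and C1 carries the methylene end C4. Partner B is an aldehyde with C2 as its carbonyl carbon and a difluoroethyl chain on C2. C3-C2 and C4-O7 form, and the product ring holds six atoms: C3, C8, C1, C4, O7 and C2. C8-C1 rises to a double bond, while C3-C8, C1-C4 and C2-O7 each drop to a single bond.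

The forecaster argued that the sulfonyl group on C8 would withdraw electron density and lower the diene's orbitals. The forecaster reasoned that the two fluorines would make the aldehyde more electrophilic and that this would gain it little. It concluded that both partners should be electron-poor. The forecaster expected a large orbital gap and a stiff barrier.

On the bonds, the forecaster judged C3-C2 to be the more developed of the two because C2 was the electrophilic end of the carbonyl. The forecaster expected C4-O7 to trail it because the oxygen would engage the remote diene terminus. That should leave the carbon-carbon distance at the transition state the shorter one and the carbon-oxygen distance noticeably longer. The forecaster reasoned that mismatched partners should give a central transition state.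

Now the calculation, and the height of the climb. The setting, unless another is named: enthalpy, ωB97M-V/def2-TZVP//B3LYP-D3(BJ)/def2-SVP, the gas phase, with a barrier measured from the separated molecules. Start with what reshaping the partners costs. The electronic distortion energy of partner B at B3LYP-D3(BJ)/def2-SVP in the gas phase, 14.0 kcal/mol, is smaller than that of partner A, 26.1 kcal/mol. Against that stands an electronic interaction energy of -25.9 kcal/mol between the two distorted partners at the transition state at B3LYP-D3(BJ)/def2-SVP in the gas phase. The 26.1 kcal/mol of electronic energy to distort partner A, the 14.0 kcal/mol of electronic energy to distort partner B and the electronic interaction energy of -25.9 kcal/mol between them add up to the barrier of 14.2 kcal/mol in electronic energy above the separated molecules at B3LYP-D3(BJ)/def2-SVP in the gas phase. Moving to the setting of these notes, the calculation arrives at a 23.4 kcal/mol barrier above the separated molecules, in enthalpy at ωB97M-V/def2-TZVP//B3LYP-D3(BJ)/def2-SVP in the gas phase. The blind forecast of 24.0 kcal/mol for the barrier in enthalpy above the separated molecules at ωB97M-V/def2-TZVP//B3LYP-D3(BJ)/def2-SVP in the gas phase proved 0.6 kcal/mol too high, which counts as a hit. For the overall step, the calculation has a reaction energy that comes to -29.7 kcal/mol between the separate, relaxed molecules of the two sides, in enthalpy at ωB97M-V/def2-TZVP//B3LYP-D3(BJ)/def2-SVP in the gas phase.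

Next, the saddle point itself. This is the endo transition state, and its reacting atoms form a ring of six.

The optimised structure has a C3-C2 distance of 2.10 Å at the transition state. The forecast of 2.08 Å for C3-C2 proved 0.02 Å too short, which counts as a hit. For scale, the product has a C3-C2 distance of 1.54 Å at the product end of the path.

Turning to the oxygen end, the saddle point has a C4-O7 distance of 1.95 Å at the transition state. The forecast of 2.28 Å for C4-O7 proved 0.33 Å too long. Here the product has a C4-O7 distance of 1.41 Å at the product end of the path.

How far have the bonds come? The charges are IAO charges and the bond orders are of Wiberg's kind, in the IAO basis, at B3LYP-D3(BJ)/def2-SVP. The bond order of C3-C2 at the transition state, 0.43, and that of C4-O7, 0.41, are about the same. The carbon frame of partner A has a bond order of 1.41 for C8-C1 at the transition state and a bond order of 1.41 for C3-C8. The remaining two bonds of the ring show a bond order of 1.43 for C1-C4 and a bond order of 1.44 for C2-O7.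

C3-C2 stands at 44% of its change in bond order, and C4-O7 stands at 42% of its change in bond order. On average the two forming bonds stand at 43% of their change in bond order. At the transition state, C3-C2 and C4-O7 are about equally far along. Along the path C3-C2 and C4-O7 change together, and the path has a single stage. The blind forecast that the transition state would be central holds: this is a central transition state.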